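`C/[CH:1]=[CH:9]/[CH:7]=[CH2:4].CC(=O)/[CH:5]=[CH:2]/Cl`

Six carbons carry all the change here: C1, C9, C7 and C4 of the diene `C=C/C=C/C`, and C2 and C5 of its partner `CC(=O)/C=C/Cl`. At the saddle point these reacting atoms form a ring of six, with the diene s-cis and the approach endo. With labels, the whole step is `C/[CH:1]=[CH:9]/[CH:7]=[CH2:4].CC(=O)/[CH:5]=[CH:2]/Cl>>CC(=O)[C@H:5]1[C@@H:1](C)[CH:9]=[CH:7][CH2:4][C@@H:2]1Cl`.

Reading the drawn structures is simple. C4-C2 forms and C1-C5 forms, two new bonds that tie the ends of the diene to the two alkene carbons. C4-C7 drops to a single bond, C9-C1 drops to a single bond, and C2-C5 drops to a single bond. C7-C9 rises to a double bond. C1 bears a methyl group, C5 the acetyl group and C2 the chlorine, so the product `CC(=O)[C@H]1[C@@H](C)C=CC[C@@H]1Cl` carries three neighbouring substituted carbons on its new cyclohexene.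

The saddle point and the minima on both sides were optimised at B3LYP-D3(BJ)/def2-SVP in the gas phase; the other two levels are single points on those geometries. How high is the climb to this saddle point, and how far does the answer depend on the level that is asked?

A word on conventions comes before any energy: unless something else is named, an energy here is an electronic energy at B3LYP-D3(BJ)/def2-SVP in the gas phase, and a barrier is counted from the separated molecules.

For the barriers, on the geometries optimised at B3LYP-D3(BJ)/def2-SVP, the saddle point's and those of the minima on both sides, the barrier in electronic energy above the separated molecules in the gas phase comes to 10.0 kcal/mol at B3LYP-D3(BJ)/def2-SVP, 9.8 kcal/mol at B3LYP-D3(BJ)/6-31G(d) and 14.3 kcal/mol at ωB97X-D/def2-SVP.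

What does the product side look like at the same three levels? At the geometry's own level the calculation gives a reaction energy of -42.5 kcal/mol in electronic energy between the separate, relaxed molecules of the two sides at B3LYP-D3(BJ)/def2-SVP in the gas phase. With the other basis set comes a reaction energy of -42.7 kcal/mol in electronic energy between the separate, relaxed molecules of the two sides at B3LYP-D3(BJ)/6-31G(d)//B3LYP-D3(BJ)/def2-SVP in the gas phase. The third level yields a reaction energy of -49.8 kcal/mol in electronic energy between the separate, relaxed molecules of the two sides at ωB97X-D/def2-SVP//B3LYP-D3(BJ)/def2-SVP in the gas phase.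

Now the shifts of the barrier against the geometry's own level, taken in the same order. Going from B3LYP-D3(BJ)/def2-SVP to B3LYP-D3(BJ)/6-31G(d)//B3LYP-D3(BJ)/def2-SVP, in electronic energy in the gas phase, moves the barrier, counted from the separated molecules, by 0.3 kcal/mol, which counts as about the same. Going from B3LYP-D3(BJ)/def2-SVP to ωB97X-D/def2-SVP//B3LYP-D3(BJ)/def2-SVP, in electronic energy in the gas phase, raises the barrier, counted from the separated molecules, by 4.2 kcal/mol.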